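In `CC(=O)[C:9]#[N+:7][O-:6].COC[C:5]#[CH:1]>>COC[c:5]1[c:9](C(C)=O)[n:7][o:6][cH:1]1`, an acetyl group sits directly on C9, and a methoxymethyl group sits on C5, with hydrogen on C1. As drawn, from left to right, this step is a 1,3-dipolar cycloaddition of a nitrile oxide to an alkyne. In the nitrile oxide, the reacting atoms make a chain of three: C9 is joined by a triple bond to N7, and N7 by a single bond to O6. N7 carries a formal positive charge and O6 a formal negative charge, and the molecule as a whole is neutral. C9 bears no hydrogen; its one substituent is the acetyl group, whose carbonyl carbon also bears a methyl group. In the alkyne, C5 and C1 share a triple bond at the end of the carbon chain. The methylene group on C5 is joined to the oxygen of the methoxy group, and that oxygen is therefore one atom removed from the reacting carbon's neighbour. Two bonds form: C9-C5 joins carbon to carbon, and O6-C1 joins oxygen to carbon. This pairing brings the acetyl-bearing carbon to the carbon with the methylene group, and the oxygen end of the chain to the carbon with the hydrogen. At the saddle point the reacting atoms form a ring of five atoms. The product contains a new neutral five-membered ring with adjacent oxygen and nitrogen. C9-N7 and C5-C1, triple bonds in the reactants, are ring bonds there, each a double bond in the alternating drawing. C1 now bears O6 and its hydrogen, while the acetyl and methoxymethyl groups stand on the neighbouring ring carbons C9 and C5. Electronic energies in the gas phase, barriers from the separated molecules; both levels on geometries from B3LYP-D3(BJ)/def2-SVP. This step's barrier reads 14.1 kcal/mol at B3LYP/def2-SVP and 7.3 kcal/mol at B3LYP-D3(BJ)/def2-SVP, a move by -6.8 kcal/mol. For that change the class's median is -6.8 kcal/mol over 111 steps computed alike; eight of ten lie between -8.5 kcal/mol and -5.2 kcal/mol; this step lies inside that span. A next step of this class computed alike: its barrier at B3LYP/def2-SVP plus the class's median, give or take 1.7 kcal/mol, is what to expect at B3LYP-D3(BJ)/def2-SVP: it held in eight of ten or more of these steps. On this step itself 14.1 kcal/mol with the median added gives 7.3 kcal/mol, 0.0 kcal/mol from the 7.3 kcal/mol at B3LYP-D3(BJ)/def2-SVP: within that allowance; taken as it is, the barrier at B3LYP/def2-SVP misses that at B3LYP-D3(BJ)/def2-SVP by 6.8 kcal/mol; this step is itself among the 111 steps counted.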